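In `C1CC1[N+:1](=[CH2:2])[O-:8].N#C[C:7]#[C:4]C#N>>N#C[C:7]1=[C:4](C#N)[O:8][N:1](C2CC2)[CH2:2]1`, a cyclopropyl group sits on N1, the nitrogen between the methylene end C2 and the oxygen O8, and a cyano group sits on each of the alkyne carbons C7 and C4. As drawn, from left to right, this step is a 1,3-dipolar cycloaddition of a nitrone to an alkyne. The nitrone `[CH2:2]=[N+:1]([O-:8])C1CC1` is built around the three-atom chain C2, N1, O8. C2 carries two hydrogens and is double-bonded to N1. N1 bears the formal positive charge and the cyclopropyl group, and O8 is singly bonded to N1 and bears the formal negative charge. The alkyne `N#C[C:7]#[C:4]C#N` is an unbranched chain of six heavy atoms: two cyano groups joined through the C7-C4 triple bond. Neither alkyne carbon bears a hydrogen. The alkyne carries the same group at each end, so as drawn C7 and C4 differ only in which end of the nitrone each one receives. Two bonds form: C2-C7 joins the methylene end to one alkyne carbon, and O8-C4 joins the oxygen to the other. C2-N1 drops to a single bond, and C7-C4 drops from a triple to a double bond. N1-O8 is drawn as a single bond on both sides of the arrow. The product `N#C[C:7]1=[C:4](C#N)[O:8][N:1](C2CC2)[CH2:2]1` holds a new five-membered ring, closed by the two new bonds, with the C7-C4 double bond inside it. In this neutral ring, C2 bears N1, C7 and two hydrogens, C7 and C4 each keep a cyano group, and C4 bears O8.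
Gas phase, electronic energies, barriers from the complex of the two partners; the geometries come from B3LYP-D3(BJ)/def2-SVP. The two molecules first bind to a complex that lies 8.1 kcal/mol below them at B3LYP-D3(BJ)/def2-SVP; from the separated molecules the saddle point stands at 1.7 kcal/mol: the barriers here count from the complex, where the climb starts. The depth of the complex is no sharp number here: in a double-zeta basis close partners borrow each other's basis functions, and that lowers both the complex and the transition state by a few kcal/mol against the separated molecules. The barrier of this step: 9.8 kcal/mol at B3LYP-D3(BJ)/def2-SVP; 11.0 kcal/mol at B3LYP-D3(BJ)/def2-TZVP; the move, +1.2 kcal/mol. Its class, 230 steps computed alike, has a median of +2.1 kcal/mol for that change, with eight of ten from +1.3 kcal/mol to +2.6 kcal/mol: this step lies under the lower end of that span. Add the class's median to a barrier at B3LYP-D3(BJ)/def2-SVP: in eight of ten or more of these steps the sum lay within 0.8 kcal/mol of the barrier at B3LYP-D3(BJ)/def2-TZVP; on a next step of the class allow for as much. This step's own sum, 11.9 kcal/mol, misses its barrier at B3LYP-D3(BJ)/def2-TZVP by 0.9 kcal/mol: more than the allowance; without the median added the miss is 1.2 kcal/mol; this step is one of the 230 steps counted.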